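Let us put the whole step on the board: `C=C(c1ncco1)/[CH:1]=[CH:2]\[CH:5]=[CH:8]/[CH3:4]>>C=C(c1ncco1)[CH2:1]/[CH:2]=[CH:5]\[CH:8]=[CH2:4]`. On the right-hand end of the left structure we have C4, a methyl carbon carrying H4, joined to C8. At the other end of the chain sits C1, and next to C1 stands a carbon that bears a methylene end and a ring. That ring has five atoms, one oxygen and one nitrogen among them. Reading across the arrow, H4-C4 breaks and H4-C1 forms. In the same step, C2-C1 drops to a single bond and C8-C5 drops to a single bond, while C5-C2 rises to a double bond and C4-C8 rises to a double bond.

The step drawn here, read from left to right, is a [1,5]-sigmatropic hydrogen shift.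

Now, what do we mean when we say "the barrier" of this one saddle point? Which kind of energy do we quote, and from which zero do we count? How far apart do those numbers lie?

We begin by fixing the convention: unless something else is named, barriers are counted from the reactant at its lowest located minimum and given in electronic energy, in the gas phase, at ωB97M-V/def2-TZVP//B3LYP-D3(BJ)/def2-SVP. On that footing, the calculation gives the step a 39.6 kcal/mol barrier at ωB97M-V/def2-TZVP//B3LYP-D3(BJ)/def2-SVP in the gas phase, in electronic energy, above the reactant at its lowest located minimum.

Let us walk along the kinds of energy, one at a time. Zero-point energy comes in at this stage, and the board now reads a 36.7 kcal/mol barrier at ωB97M-V/def2-TZVP//B3LYP-D3(BJ)/def2-SVP in the gas phase, in electronic energy with zero-point energy, above the reactant at its lowest located minimum. Next we write a 35.9 kcal/mol barrier at ωB97M-V/def2-TZVP//B3LYP-D3(BJ)/def2-SVP in the gas phase, in enthalpy, above the reactant at its lowest located minimum.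

The next quantity is the one that enters the exponent of the rate constant in transition-state theory. For this step we find a 38.0 kcal/mol barrier at ωB97M-V/def2-TZVP//B3LYP-D3(BJ)/def2-SVP in the gas phase, in free energy (harmonic, 1 atm), above the reactant at its lowest located minimum. What happens when we treat the low modes differently? The computed value becomes a 37.7 kcal/mol barrier at ωB97M-V/def2-TZVP//B3LYP-D3(BJ)/def2-SVP in the gas phase, in free energy (low modes after Grimme, 1 atm), above the reactant at its lowest located minimum. The standard state is the last item on our list. With that choice made, we have a 37.7 kcal/mol barrier at ωB97M-V/def2-TZVP//B3LYP-D3(BJ)/def2-SVP in the gas phase, in free energy (low modes after Grimme, 1 M), above the reactant at its lowest located minimum.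

That leaves the starting point of the count. The path has a minimum of its own at the reactant end, and we can take that as our zero. Counted from there, the step has a 37.4 kcal/mol barrier at ωB97M-V/def2-TZVP//B3LYP-D3(BJ)/def2-SVP in the gas phase, in electronic energy, above the minimum at the reactant end of the path.

And where does the step lead? We note a 2.7 kcal/mol reaction energy at B3LYP-D3(BJ)/def2-SVP in the gas phase, in electronic energy, between the minima at the two ends of the path. We also note a 0.9 kcal/mol reaction energy at ωB97M-V/def2-TZVP//B3LYP-D3(BJ)/def2-SVP in the gas phase, in electronic energy, between the minima at the two ends of the path.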